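Which bonds have to be made and broken in `C[N:3]1[C:2](=[O:6])[C:8](=O)[CH:1]=[C:5]1C1OCCO1>>C/[N:3]=[C:5](\C1OCCO1)[CH:1]=[C:8]=O.[C-:2]#[O+:6]`? Two bonds break, N3-C2 and C2-C8, and none forms. C2 departs, still bonded to O6, as carbon monoxide, and C2-O6 rises to a triple bond. As drawn, from left to right, this step is a loss of carbon monoxide from a pyrrole-2,3-dione to an imidoylketene. What remains has to rearrange. N3-C5 rises to a double bond. C1-C5 drops to a single bond. C8-C1 rises to a double bond. The five-membered ring of the reactant is gone in the product, and the second ring, with its two oxygens, passes through unchanged.

How high is the climb to the saddle point? A careful reader wants three things settled about any answer. What kind of energy is it? From which zero is it counted? Which level of theory produced it? What follows is electronic energy at ωB97M-V/def2-TZVP on geometries from B3LYP-D3(BJ)/def2-SVP in the gas phase wherever nothing else is named, with each barrier counted from the reactant at its lowest located minimum. Under that convention, the step faces a barrier of 44.0 kcal/mol in electronic energy above the reactant at its lowest located minimum at ωB97M-V/def2-TZVP//B3LYP-D3(BJ)/def2-SVP in the gas phase.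

That figure is bare electronic energy. What changes once the vibrations enter? With zero-point energy included, the step stands at a barrier of 40.5 kcal/mol in electronic energy with zero-point energy above the reactant at its lowest located minimum at ωB97M-V/def2-TZVP//B3LYP-D3(BJ)/def2-SVP in the gas phase. Enthalpy is the next kind to ask for, and the calculation reports a barrier of 41.3 kcal/mol in enthalpy above the reactant at its lowest located minimum at ωB97M-V/def2-TZVP//B3LYP-D3(BJ)/def2-SVP in the gas phase. Free energy comes next, and with every mode treated as harmonic the step has a barrier of 38.7 kcal/mol in free energy (harmonic, 1 atm) above the reactant at its lowest located minimum at ωB97M-V/def2-TZVP//B3LYP-D3(BJ)/def2-SVP in the gas phase.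

What happens when the softest vibrations get separate treatment? The treatment of low modes after Grimme gives each vibration an entropy between that of a harmonic oscillator and that of a free rotor, nearer the rotor the softer the vibration, while zero-point energy and enthalpy stay harmonic. Handled this way, the step shows a barrier of 39.4 kcal/mol in free energy (low modes after Grimme, 1 atm) above the reactant at its lowest located minimum at ωB97M-V/def2-TZVP//B3LYP-D3(BJ)/def2-SVP in the gas phase.

One item remains open, the standard state. Does its choice touch this barrier? With the other standard state, the harmonic treatment shows a barrier of 38.7 kcal/mol in free energy (harmonic, 1 M) above the reactant at its lowest located minimum at ωB97M-V/def2-TZVP//B3LYP-D3(BJ)/def2-SVP in the gas phase. The Grimme treatment on that footing shows a barrier of 39.4 kcal/mol in free energy (low modes after Grimme, 1 M) above the reactant at its lowest located minimum at ωB97M-V/def2-TZVP//B3LYP-D3(BJ)/def2-SVP in the gas phase.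

A further question concerns the method. Does the height stay put on the same geometries when the level changes? On the geometries optimised at B3LYP-D3(BJ)/def2-SVP, the saddle point's and those of the minima on both sides, the barrier in electronic energy above the reactant at its lowest located minimum in the gas phase comes to 44.6 kcal/mol at B3LYP-D3(BJ)/def2-SVP, 43.3 kcal/mol at M06-2X/6-311+G(d,p), 52.3 kcal/mol at PBE0-D3(BJ)/def2-SVP, 51.2 kcal/mol at ωB97X-D/def2-SVP and 44.0 kcal/mol at ωB97M-V/def2-TZVP. Each change has its own size, and a careful reader asks for all three. Measured from the level of the geometries, in electronic energy in the gas phase, the change from B3LYP-D3(BJ)/def2-SVP to M06-2X/6-311+G(d,p)//B3LYP-D3(BJ)/def2-SVP lowers the barrier, counted from the reactant at its lowest located minimum, by 1.3 kcal/mol. Next, in electronic energy in the gas phase, the change from B3LYP-D3(BJ)/def2-SVP to PBE0-D3(BJ)/def2-SVP//B3LYP-D3(BJ)/def2-SVP raises the barrier, counted from the reactant at its lowest located minimum, by 7.7 kcal/mol. Then in electronic energy in the gas phase, the change from B3LYP-D3(BJ)/def2-SVP to ωB97X-D/def2-SVP//B3LYP-D3(BJ)/def2-SVP raises the barrier, counted from the reactant at its lowest located minimum, by 6.6 kcal/mol.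

Where does the step lead? The path closes on a 29.6 kcal/mol reaction energy in electronic energy between the minima at the two ends of the path at ωB97M-V/def2-TZVP//B3LYP-D3(BJ)/def2-SVP in the gas phase. The step also has a 37.5 kcal/mol reaction energy in electronic energy between the minima at the two ends of the path at B3LYP-D3(BJ)/def2-SVP in the gas phase.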